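Bonds to make and break in `C[N+:7](=[CH2:6])[CH-:10]/[CH:9]=[C:3](/c1cc(F)cc(F)c1)[CH3:5]>>C[N:7]([CH3:6])/[CH:10]=[CH:9]\[C:3](c1cc(F)cc(F)c1)=[CH2:5]`: H5-C6 forms and H5-C5 breaks. The step drawn here, read from left to right, is a [1,6] shift of hydrogen from a methyl group, cis to the dipole on the far carbon of the vinyl group, to the methylene end of a vinyl azomethine ylide, giving an N-methyl-1-aminodiene. On the left stands the ylide. N7 carries the formal plus charge and has three neighbours: a methyl group, C6 through a double bond, and C10 through a single bond. C6 is a methylene carbon with two hydrogens. C10 carries the formal minus charge and one hydrogen, and is joined to C9. C9 has one hydrogen and a double bond to C3, drawn with C5 cis to C10 and the aryl ring trans to C10. C3 has no hydrogen. Besides C9 it bears C5, a methyl carbon holding H5 and two further hydrogens, and an aryl ring with two fluorine atoms, both meta to the ring carbon joined to C3. The chain from C5 to C6 runs through C3, C9, C10 and N7. On the right stands the aminodiene, a neutral molecule with no formal charges. H5 passes from C5 to C6, which makes C6 a methyl carbon. N7-C6 drops to a single bond, and N7 now bears two methyl groups and C10. C9-C10 rises to a double bond, drawn with N7 and C3 cis. C3-C9 drops to a single bond. C5-C3 rises to a double bond, and C5 is a terminal methylene carbon with two hydrogens. Both levels are run on one set of geometries, from B3LYP-D3(BJ)/def2-SVP; the comparison is of electronic energies in the gas phase; each reaction energy is taken between the reactant and the product, each at its lowest located minimum. This step's reaction energy is -17.5 kcal/mol at B3LYP-D3(BJ)/def2-SVP and -23.3 kcal/mol at ωB97M-V/def2-TZVP, a shift of -5.8 kcal/mol. Within the class, over 127 counted steps, the same change of level shifts the reaction energy by -4.5 kcal/mol in the median, by -5.7 kcal/mol to -3.3 kcal/mol in eight of ten; among those counted, this step lies under that span. Given a further step of the class, the estimate of the reaction energy at ωB97M-V/def2-TZVP is the value at B3LYP-D3(BJ)/def2-SVP less 4.5 kcal/mol, give or take 1.2 kcal/mol, as far as that span reaches from the median; such a margin covers the move from one level to the other and says nothing of the error left at the second. Worked on this step, -17.5 kcal/mol less 4.5 kcal/mol makes -22.0 kcal/mol, where ωB97M-V/def2-TZVP gives -23.3 kcal/mol; the difference, 1.3 kcal/mol, is outside the margin; the rule aside, 5.8 kcal/mol separates the value at B3LYP-D3(BJ)/def2-SVP from the value at ωB97M-V/def2-TZVP.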